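Note to self on this step, as drawn: `C1[C@@H]([N:2](CCC[CH2:5][Br:9])[C@@H](C[C@]21N(C(N(CCO)C2=O)=O)Cc1ccccc1)C)C>>C[C@H]1C[C@@]2(C(=O)N(C(=O)N2Cc2ccccc2)CCO)C[C@@H](C)[N+:2]12CCC[CH2:5]2.[Br-:9]`

The forecaster thought that N2 should attack C5 from the back and expel bromide. The change drawn is a ring closure in which an amine displaces bromide from its own chain.

Reading the drawing: the reactant holds a six-membered ring with a methyl group on each of two of its carbons. The chain on N2 has four carbons, with Br9 on its terminal carbon C5. The N2-C5 bond forms and the C5-Br9 bond breaks. The drawn product has a new five-membered ring, and bromide stands apart as an anion.

The forecaster reasoned that in the gas phase only the mutual attraction of the growing charges could stabilise them. That should push the barrier up. It reasoned that bromide as a good leaving group and the polarisable tertiary amine should pull the barrier down. The forecaster argued that the tether could not reach a perfectly linear arrangement of nitrogen, carbon and bromine. The two methyl groups flanking N2 should hinder the approach and add to the barrier. Finding a suitable orientation of the chain should cost a little more. The forecaster concluded on one figure for the barrier from that balance. For the geometry it expected a late transition state with a stretched carbon-bromine bond. It reasoned that the tight ring closure should also keep the forming nitrogen-carbon bond short.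

Over to the calculation. Both geometries and energies were computed with OrbMol v2 (a neural network potential). Energies are gas-phase electronic energy, measured from the minimum at the start of the path.

This step has a barrier of 23.0 kcal/mol. The blind forecast of 26.0 kcal/mol for the barrier proved 3.0 kcal/mol too high. The barrier is that of a single initial conformer.

For the step as drawn, the calculation returns a reaction energy of -1.7 kcal/mol, between the minima at either end, with the products together as an ion pair.

Next, the bonds. Wiberg bond orders are those of GFN2-xTB. The saddle point has an N2-C5 bond order of 0.33 in the transition structure, beside a C5-Br9 bond order of 0.54. The product has N2-C5 of length 1.53 Å in the path's last minimum.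

Now the bond that breaks. The reactant has C5-Br9 at 1.96 Å at the start of the path, and the optimised saddle point shows C5-Br9 of length 2.51 Å at the saddle point. The forecast of 2.55 Å for C5-Br9 came out 0.04 Å too long.

Now the bond that forms. The computed saddle point has N2-C5 at 2.06 Å in the transition structure. The guess of 2.05 Å for N2-C5 came out 0.01 Å too short. The potential mimics ωB97M-V with def2-TZVPD.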